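`C/[CH:5]=[CH:6]/[CH:8]=[CH:3]/CO.C[CH:2]=[O:9]>>C[C@@H:5]1[CH:6]=[CH:8][C@H:3](CO)[C@@H:2](C)[O:9]1`

`CO/[CH:3]=[CH:8]/[CH:6]=[CH:5]/C.C[CH:2]=[O:9]>>CO[C@@H:3]1[CH:8]=[CH:6][C@H:5](C)[O:9][C@H:2]1C`

Each of the two reactions drawn here, read from left to right, is a hetero-Diels-Alder reaction of a diene with a heterodienophile.

Only the group on C3 differs between the two drawings: the hydroxymethyl member has a hydroxymethyl group there, with its carbon attached to C3, and the methoxy member has a methoxy group, with its oxygen attached to C3. Each diene is an open chain of four carbons, C5, C6, C8 and C3, with double bonds C6-C5 and C3-C8 and a methyl group on C5. The partner in both members is acetaldehyde, with its carbon-oxygen double bond C2-O9 and a methyl group on C2. Two bonds form, C3-C2 and C5-O9, and no bond breaks outright. C2-O9 drops to a single bond, C3-C8 and C6-C5 drop to single bonds, and C8-C6 rises to a double bond. C3 is one of the two diene atoms that gains a new bond, so the changed group stands directly on a reacting atom, at the diene end that bonds to the aldehyde carbon C2. Each product is a six-membered ring of five carbons and one oxygen, with O9 between C2 and C5 and a double bond C8-C6. It carries methyl groups on C2 and C5, and on C3 the hydroxymethyl or methoxy group of its member.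

The two barriers have one kind of zero: the separated molecules; both media are asked on one set of geometries, optimised in the gas phase; gaps of 1.0 kcal/mol or less are left uncalled; electronic energy and the level B3LYP-D3(BJ)/def2-SVP hold for every barrier here.

The hydroxymethyl member's barrier stands at 21.1 kcal/mol and the methoxy member's at 23.1 kcal/mol in the gas phase: the hydroxymethyl member has the lower one, by 2.0 kcal/mol.

In a conductor-like polarizable continuum model of toluene the calculation gives 21.9 kcal/mol for the hydroxymethyl member and 24.1 kcal/mol for the methoxy member; between the two lies a gap of 2.2 kcal/mol, the hydroxymethyl member being the lower.

Between the gas phase and the conductor-like model of toluene the two barriers move by +0.8 kcal/mol (the hydroxymethyl member) and +1.0 kcal/mol (the methoxy member); with its sign, as the methoxy member's barrier less the hydroxymethyl member's, the gap reads +2.0 kcal/mol and then +2.2 kcal/mol: a move of 0.2 kcal/mol.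

Among 507 counted pairs that 515 reactions of the class form, barriers move by 0.5 kcal/mol in the median, gaps by 0.3 kcal/mol, each taken without its sign; in eight of ten pairs the gap moves by 0.7 kcal/mol at most; 355 of the pairs have a gap that is called in the gas phase: in the conductor-like model of toluene the order is kept in 337 of these, turned round in none and too close to call in 18; this pair is among those counted.

For a further pair of this class, the estimate of the gap in the conductor-like model of toluene is the gap in the gas phase, to within 0.7 kcal/mol in eight cases of ten; a single barrier moves further, though by less than twice as much: 0.5 kcal/mol in the median against 0.3 kcal/mol; what is counted is how the change of medium carries through a pair, not the error of the continuum model.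

Here the gap moves by 0.2 kcal/mol and so lies within the 0.7 kcal/mol that eight of ten keep; the order of the two holds, with the hydroxymethyl member the lower in the gas phase as in the conductor-like model of toluene.

How often such an estimate holds was counted on some computed cases of the class; for further cases it may hold less often.

The members are compared by their exo transition states, and the endo ones are left out.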